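`o1[cH:4][cH:3][cH:1][cH:5]1.O=C/[CH:6]=[CH:2]/C(F)(F)F`

I start with the bonds. C4-C6 forms. C5-C2 forms. Those are the two new bonds, and they join `o1[cH:4][cH:3][cH:1][cH:5]1` to `O=C/[CH:6]=[CH:2]/C(F)(F)F`.

Now the bonds that are already there. C4-C3 drops to a single bond. C1-C5 drops to a single bond. C6-C2 drops to a single bond. C3-C1 rises to a double bond. The product is `O=C[C@@H:6]1[C@@H:4]2O[C@@H:5]([CH:1]=[CH:3]2)[C@H:2]1C(F)(F)F`.

I count the reacting atoms: C4, C3, C1, C5, C2, C6. At the transition state they form a ring of six atoms. Its shape is exo, with the aldehyde partner s-cis.

C6 carries the aldehyde group. C2 carries the trifluoromethyl group. C4 and C5 both sit next to the ring oxygen.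

So much for the step. How high is the saddle point? And which number do I mean when I say "the barrier"? I fix a convention before I quote anything: energies are given in electronic energy at ωB97M-V/def2-TZVP//B3LYP-D3(BJ)/def2-SVP in the gas phase, unless something else is named, and a barrier is counted from the separated molecules.

On that footing the calculation finds a 14.5 kcal/mol barrier in electronic energy above the separated molecules at ωB97M-V/def2-TZVP//B3LYP-D3(BJ)/def2-SVP in the gas phase.

That is the bare electronic energy. What does each next kind of energy do to it? I go one at a time.

Zero-point energy comes next, and going from electronic energy to electronic energy with zero-point energy at B3LYP-D3(BJ)/def2-SVP in the gas phase raises the barrier, counted from the separated molecules, by 1.5 kcal/mol.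

Then enthalpy. The saddle point now shows a 15.2 kcal/mol barrier in enthalpy above the separated molecules at ωB97M-V/def2-TZVP//B3LYP-D3(BJ)/def2-SVP in the gas phase.

Then free energy. The computed frequencies lead to a 29.4 kcal/mol barrier in free energy (harmonic, 1 atm) above the separated molecules at ωB97M-V/def2-TZVP//B3LYP-D3(BJ)/def2-SVP in the gas phase.

How are the low modes treated? With the other treatment I get a 29.6 kcal/mol barrier in free energy (low modes after Grimme, 1 atm) above the separated molecules at ωB97M-V/def2-TZVP//B3LYP-D3(BJ)/def2-SVP in the gas phase.

One choice remains in the free energy, the standard state. For dissolved species the standard state is a fixed reference concentration of each solute, and the pressure reference of a gas is converted to it.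

With that conversion the harmonic value is a 27.5 kcal/mol barrier in free energy (harmonic, 1 M) above the separated molecules at ωB97M-V/def2-TZVP//B3LYP-D3(BJ)/def2-SVP in the gas phase.

Now I keep the geometries and change the level. What does each one give for the same saddle point? Side by side, the barrier in electronic energy above the separated molecules in the gas phase, always with the saddle point and the minima on both sides as optimised at B3LYP-D3(BJ)/def2-SVP, comes to 10.1 kcal/mol at B3LYP-D3(BJ)/def2-SVP, 11.7 kcal/mol at M06-2X/6-311+G(d,p), 10.4 kcal/mol at PBE0-D3(BJ)/def2-TZVP, 16.9 kcal/mol at ωB97X-D/def2-TZVP and 14.5 kcal/mol at ωB97M-V/def2-TZVP.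

I take the shifts against the geometry's own level one by one. To begin, set against B3LYP-D3(BJ)/def2-SVP, M06-2X/6-311+G(d,p)//B3LYP-D3(BJ)/def2-SVP raises the barrier, counted from the separated molecules, by 1.6 kcal/mol, both in electronic energy in the gas phase.

Next, set against B3LYP-D3(BJ)/def2-SVP, PBE0-D3(BJ)/def2-TZVP//B3LYP-D3(BJ)/def2-SVP moves the barrier, counted from the separated molecules, by 0.3 kcal/mol, which counts as about the same, both in electronic energy in the gas phase.

Finally, set against B3LYP-D3(BJ)/def2-SVP, ωB97X-D/def2-TZVP//B3LYP-D3(BJ)/def2-SVP raises the barrier, counted from the separated molecules, by 6.9 kcal/mol, both in electronic energy in the gas phase.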